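Let us start with the board, where the 4-pyridyl member stands as `[CH3:4][OH:5].C[C:7](C)=[N:6]c1ccncc1>>[CH2:4]=[O:5].C[CH:7](C)[NH:6]c1ccncc1`. On the left we have methanol, `[CH3:4][OH:5]`, with H4 on C4 and H5 on O5. Its partner is the imine `C[C:7](C)=[N:6]c1ccncc1`, which carries two methyl groups on C7 and a 4-pyridyl group on N6. H4 moves from C4 to C7 and H5 moves from O5 to N6. Two bonds form, H4-C7 and H5-N6, and two break, H4-C4 and O5-H5. C4-O5 rises to a double bond and C7-N6 drops to a single bond, and we end with formaldehyde, `[CH2:4]=[O:5]`, and the amine `C[CH:7](C)[NH:6]c1ccncc1`. The second member has the imine `C[C:7](C)=[N:6]c1c(F)c(F)c(F)c(F)c1F`, with a pentafluorophenyl group on N6 in place of the 4-pyridyl group. The change sits directly on N6, an atom that gains a bond to the former H5, and next to C7, where H4 arrives.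

What might one expect from the structures alone? The forecaster reasoned that the hydride-like transfer to C7 would be the demanding part and would set the barrier. It expected the five fluorines to make C7 the more electrophilic carbon, with the 4-pyridyl group pulling more mildly. The forecaster expected N6 to be a poorer proton acceptor in the pentafluorophenyl imine, but it judged that penalty to be smaller than the gain at C7. The forecaster concluded that the pentafluorophenyl member would have the lower barrier, and it expected the two effects to cancel in part.

Unless something else is named, an energy here is an electronic energy at ωB97M-V/def2-TZVP on geometries from B3LYP-D3(BJ)/def2-SVP in the gas phase, and a barrier is counted from the separated molecules. The blind forecast that the pentafluorophenyl member would have the lower barrier does not hold: the barrier in electronic energy above the separated molecules at ωB97M-V/def2-TZVP//B3LYP-D3(BJ)/def2-SVP in the gas phase for the 4-pyridyl member, 31.5 kcal/mol, is lower than that for the pentafluorophenyl member, 34.8 kcal/mol. On the size of the gap, the blind forecast of 2.0 kcal/mol for the gap by which the pentafluorophenyl member would lie below the other, both barriers taken in electronic energy above the separated molecules at ωB97M-V/def2-TZVP//B3LYP-D3(BJ)/def2-SVP in the gas phase, came out 5.3 kcal/mol too large. In the calculation, the barrier in electronic energy above the separated molecules at ωB97M-V/def2-TZVP//B3LYP-D3(BJ)/def2-SVP in the gas phase of the 4-pyridyl member lies 3.3 kcal/mol below that of the pentafluorophenyl member.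

Now let us go to each saddle point. The charges are IAO charges and the bond orders are of Wiberg's kind, in the IAO basis, at B3LYP-D3(BJ)/def2-SVP. We begin at N6, the atom that holds the group, with H5-N6. At the transition state of the 4-pyridyl member, H5-N6 is further along than H4-C7, and H5-N6 is further along than H4-C7 at the transition state of the pentafluorophenyl member. The bond that breaks at the other end of H5 is O5-H5. O5-H5 and H5-N6 are about equally far along at the transition state of the 4-pyridyl member, and O5-H5 and H5-N6 are about equally far along at the transition state of the pentafluorophenyl member. Then we turn to H4, passing from C4 to C7. H4-C4 and H4-C7 are about equally far along at the transition state of the 4-pyridyl member, and H4-C4 and H4-C7 are about equally far along at the transition state of the pentafluorophenyl member. Where on the path do these saddle points stand? The transition state is central in both members. Side by side, the two members are about the same in the mean share of their change in bond order that the four forming and breaking bonds have made, the charge on H4, the charge on C4, the charge on H5, the charge on C7, the charge on N6 and the synchronicity, all at the transition state. The atom O5 carries -0.53 e on O5 at the transition state of the 4-pyridyl member and -0.51 e on O5 at the transition state of the pentafluorophenyl member.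

Where does the step end? The reaction energy in electronic energy between the separate, relaxed molecules of the two sides at ωB97M-V/def2-TZVP//B3LYP-D3(BJ)/def2-SVP in the gas phase for the pentafluorophenyl member, 0.6 kcal/mol, is higher than that for the 4-pyridyl member, -1.4 kcal/mol. Last comes a second pair of barriers: the barrier in electronic energy above the separated molecules at B3LYP-D3(BJ)/def2-SVP in the gas phase for the pentafluorophenyl member, 23.5 kcal/mol, is higher than that for the 4-pyridyl member, 19.8 kcal/mol.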